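Look first at the reaction as drawn: `O=[c:5]1[o:9][n:6][c:4](-[c:2]2ccc(-c3ncco3)nc2)[o:7]1>>O=[C:5]=[O:9].c1coc(-c2cc[c:2]([N:6]=[C:4]=[O:7])cn2)n1`. You have a five-membered ring of C5, O9, N6, C4 and O7. C5 carries a carbonyl oxygen outside the ring. C4 carries a pyridine ring through C2, and that pyridine ring bears an oxazole ring. As drawn, from left to right, this step is a loss of carbon dioxide from a dioxazolone to an isocyanate (the Lossen type).

Which bonds change? C2-N6 forms, while C2-C4, N6-O9 and C5-O7 break. So the ring carbon C2 moves from C4 to N6, and C5 leaves with O9 and its carbonyl oxygen as carbon dioxide.

What would you expect from these structures alone? The forecaster reasoned that the weak nitrogen-oxygen bond and the pull toward carbon dioxide would lower the barrier. It reasoned that the nitrogen-oxygen bond would have to stretch before the shifting ring could help. It thought that bonds reorganising in one motion would keep the barrier up. It expected the step to release energy since two stable products should replace a ring with a weak nitrogen-oxygen bond.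

How high is the barrier, then? Fix the terms of the count: unless something else is named, an energy here is an electronic energy at ωB97M-V/def2-TZVP on geometries from B3LYP-D3(BJ)/def2-SVP in the gas phase, and a barrier is counted from the reactant at its lowest located minimum. The calculation gives a barrier of 44.7 kcal/mol in electronic energy above the reactant at its lowest located minimum at ωB97M-V/def2-TZVP//B3LYP-D3(BJ)/def2-SVP in the gas phase. The blind forecast of 31.0 kcal/mol for the barrier in electronic energy above the reactant at its lowest located minimum at ωB97M-V/def2-TZVP//B3LYP-D3(BJ)/def2-SVP in the gas phase was 13.7 kcal/mol too low.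

Now walk up the ladder of energies, one kind at a time. The first rung is a barrier of 41.5 kcal/mol in electronic energy with zero-point energy above the reactant at its lowest located minimum at ωB97M-V/def2-TZVP//B3LYP-D3(BJ)/def2-SVP in the gas phase. The next rung is a barrier of 42.2 kcal/mol in enthalpy above the reactant at its lowest located minimum at ωB97M-V/def2-TZVP//B3LYP-D3(BJ)/def2-SVP in the gas phase. Then you come to a barrier of 40.2 kcal/mol in free energy (harmonic, 1 atm) above the reactant at its lowest located minimum at ωB97M-V/def2-TZVP//B3LYP-D3(BJ)/def2-SVP in the gas phase. Treat the low modes differently and you have a barrier of 40.6 kcal/mol in free energy (low modes after Grimme, 1 atm) above the reactant at its lowest located minimum at ωB97M-V/def2-TZVP//B3LYP-D3(BJ)/def2-SVP in the gas phase.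

What is a standard state? It is the reference that a free energy refers to: a gas at a set pressure, a dissolved species at a set concentration. The harmonic route on the new footing ends at a barrier of 40.2 kcal/mol in free energy (harmonic, 1 M) above the reactant at its lowest located minimum at ωB97M-V/def2-TZVP//B3LYP-D3(BJ)/def2-SVP in the gas phase. The low-mode route ends at a barrier of 40.6 kcal/mol in free energy (low modes after Grimme, 1 M) above the reactant at its lowest located minimum at ωB97M-V/def2-TZVP//B3LYP-D3(BJ)/def2-SVP in the gas phase.

Where does the count start? Move the zero and you get a barrier of 44.5 kcal/mol in electronic energy above the minimum at the reactant end of the path at ωB97M-V/def2-TZVP//B3LYP-D3(BJ)/def2-SVP in the gas phase.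

Where does the step lead?

The step shows a reaction energy in electronic energy between the separate, relaxed molecules of the two sides at ωB97M-V/def2-TZVP//B3LYP-D3(BJ)/def2-SVP in the gas phase that comes to -38.8 kcal/mol. The blind forecast of -58.0 kcal/mol for the reaction energy in electronic energy between the separate, relaxed molecules of the two sides at ωB97M-V/def2-TZVP//B3LYP-D3(BJ)/def2-SVP in the gas phase was 19.2 kcal/mol too low. The path has a reaction energy in electronic energy between the minima at the two ends of the path at ωB97M-V/def2-TZVP//B3LYP-D3(BJ)/def2-SVP in the gas phase that comes to -41.7 kcal/mol. The path also has a reaction energy in electronic energy between the minima at the two ends of the path at B3LYP-D3(BJ)/def2-SVP in the gas phase that comes to -46.8 kcal/mol.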